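`[H]/N=[CH:2]\[CH:8](NC)[CH2:5][O:9]C`

The bonds to settle are C2-O9, C2-C8, O9-C5 and C8-C5, in `[H]/N=[CH:2]\[CH:8](NC)[CH2:5][O:9]C>>CN[CH:8]=[CH2:5].[H]/N=[CH:2]\[O:9]C`. In this step, as in every member of its class, a carbon-oxygen bond forms, a carbon-carbon bond breaks, a carbon-oxygen bond breaks and a carbon-carbon single bond becomes a double bond; the members are steps that start from one molecule, all from two public data sets and recomputed here. The class takes in which changing bonds share an atom and leaves out all else in a structure; in size the members go up to 10 non-hydrogen atoms.

The one reactant, `[H]/N=[CH:2]\[CH:8](NC)[CH2:5][O:9]C`, is an open chain with three carbons in a row, C2, C8 and C5. C2 is an imine carbon: it bears one hydrogen and a double bond to a nitrogen that carries a hydrogen of its own. C8 stands in the middle, bonded to C2 and C5, and bears one hydrogen and a methylamino group. C5 is a methylene carbon whose remaining bond goes to O9, and O9 bears a methyl group: a methyl ether. In the reactant the path from C2 to O9 runs through C8 and C5. At the saddle point C2, C8, C5 and O9 form a ring of four atoms. C2-C8 breaks and O9-C5 breaks, which parts the chain into two neutral molecules. In `[CH2:5]=[CH:8]NC` the new feature is C8-C5, which rises to a double bond, with the methylamino group on C8 and C5 a terminal methylene. In `[H]/N=[CH:2]\[O:9]C` the new bond is C2-O9: C2 now bears the methoxy group, its hydrogen and the imine nitrogen.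

Electronic energies in the gas phase, barriers from the minimum at the reactant end of the path; both levels on geometries from B3LYP-D3(BJ)/def2-SVP. The barrier of this step: 73.8 kcal/mol at B3LYP/def2-SVP; 73.9 kcal/mol at B3LYP-D3(BJ)/def2-SVP; the move, +0.1 kcal/mol. For that change the class's median is -0.1 kcal/mol over 343 steps computed alike; eight of ten lie between -0.8 kcal/mol and +0.4 kcal/mol; this step lies inside that span. A small median move, -0.1 kcal/mol: the allowance is what to mind; for a next step computed alike expect the barrier at B3LYP-D3(BJ)/def2-SVP within 0.7 kcal/mol of its barrier at B3LYP/def2-SVP plus the class's median: the sum lay that near in eight of ten or more of the steps counted. Left as it stands, this step's 73.8 kcal/mol at B3LYP/def2-SVP lies 0.1 kcal/mol from its barrier at B3LYP-D3(BJ)/def2-SVP; once the median is added the distance is 0.2 kcal/mol (the sum: 73.7 kcal/mol): within the allowance; on this step the median added makes the miss larger, not smaller. The 343 steps counted include this step.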